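`F[C:5]F.F[C:6]1=[CH:1]CCCC1`

The question is what the group on C6 does to the barrier and to the transition state when `F[C:5]F` adds across a ring double bond.

In the fluoro member, `F[C:6]1=[CH:1]CCCC1`, a fluorine is bonded directly to C6; in the trifluoromethyl member, `FC(F)(F)[C:6]1=[CH:1]CCCC1`, C6 instead carries a carbon with three fluorines. In both, C1, the other end of the double bond, carries a hydrogen, and C5 carries two fluorines. Everything else is the same six-membered ring. The full reactions are `F[C:5]F.F[C:6]1=[CH:1]CCCC1>>F[C:5]1(F)[C@:6]2(F)CCCC[C@H:1]12` and `F[C:5]F.FC(F)(F)[C:6]1=[CH:1]CCCC1>>FC(F)(F)[C@:6]12CCCC[C@H:1]1[C:5]2(F)F`. Two bonds form, C5-C6 and C5-C1, and C6-C1 drops to a single bond. The varied group therefore stands on an atom that gains a bond.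

Three questions are open. How high is each barrier? How long is each new bond at the transition state? What charge sits on each reacting atom?

Unless something else is named, barriers are counted from the separated molecules and given in electronic energy, in the gas phase, at ωB97M-V/def2-TZVP//B3LYP-D3(BJ)/def2-SVP. In the calculation, going from the fluoro member to the trifluoromethyl member raises the barrier in electronic energy above the separated molecules at ωB97M-V/def2-TZVP//B3LYP-D3(BJ)/def2-SVP in the gas phase by 3.1 kcal/mol, from 6.7 kcal/mol to 9.8 kcal/mol.

Now the two transition states. The charges are IAO charges and the bond orders are of Wiberg's kind, in the IAO basis, at B3LYP-D3(BJ)/def2-SVP. The group stands on C6. The bond to ask about next is the one that ends on that atom, C5-C6, and then C5-C1. Bond by bond, C5-C6 at the transition state of the fluoro member, 2.53 Å, is longer than C5-C1, 1.95 Å. As for progress, at the transition state of the fluoro member, C5-C6 is less advanced than C5-C1. The other member has its own pair of distances: C5-C1 at the transition state of the trifluoromethyl member, 1.95 Å, is shorter than C5-C6, 2.53 Å. Across the pair, the two members are about the same in the C5-C6 distance and the C5-C1 distance, all at the transition state.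

Where on the path does each saddle point stand? Here the transition state of the fluoro member is early, while the transition state of the trifluoromethyl member is central.

Where does the step end? As computed, the reaction energy in electronic energy between the separate, relaxed molecules of the two sides at ωB97M-V/def2-TZVP//B3LYP-D3(BJ)/def2-SVP in the gas phase for the fluoro member, -42.5 kcal/mol, is higher than that for the trifluoromethyl member, -46.2 kcal/mol.

The charges on the reacting atoms come next, beginning at the atom that bears the varied group. At that atom, the charge on C6 at the transition state of the trifluoromethyl member, -0.04 e, is more negative than that at the transition state of the fluoro member, 0.33 e. Its ring neighbour shows this: the charge on C1 at the transition state of the trifluoromethyl member, -0.08 e, is more positive than that at the transition state of the fluoro member, -0.15 e. That leaves the atom bonding to both, where the charge on C5 at the transition state of the trifluoromethyl member, 0.33 e, is more positive than that at the transition state of the fluoro member, 0.28 e.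

Does the charge on C5 go along with the barrier in this pair?

In this pair the lower barrier in electronic energy above the separated molecules at ωB97M-V/def2-TZVP//B3LYP-D3(BJ)/def2-SVP in the gas phase goes with the less positive charge on C5 at the transition state.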